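Question: for the addition of `C[N-:4][N+:7]#[C:6]C(C)=O` to `[CH:3]#[C:9]C(F)(F)F` that gives `CC(=O)c1nn(C)cc1C(F)(F)F`, how high is the barrier, how long are the two forming bonds at the saddle point, and where on the path does that saddle point lie?

The forecaster could see the drawn structures, the list of bonds that change, the level of theory and the medium. It could see nothing of the calculated energies, lengths, bond orders or charges. The drawing says this much. Partner A is `C[N-:4][N+:7]#[C:6]C(C)=O`, which bears N4, C6 and N7, and partner B is `[CH:3]#[C:9]C(F)(F)F`, which bears C3 and C9. N4 carries a methyl group and a formal negative charge, N7 a formal positive charge, and C6 carries the acetyl group. In the other molecule C9 carries the trifluoromethyl group and C3 carries a hydrogen. C6-C9 forms and N4-C3 forms, so a ring closes. The ring of the drawn product has five members: two nitrogens and three carbons.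

From these structures the forecaster reasoned toward a barrier. It thought that the acetyl group would pull the frontier orbitals of the three-atom component down in energy. It thought that the trifluoromethyl group would leave the alkyne short of electrons as well. Two such components should give a weak orbital match, so the forecaster expected a barrier above that of a plain alkyne. The forecaster argued that joining C6 to the substituted carbon C9 would cost something extra against the other orientation. It reasoned that C9 would not be the end where the empty orbital of the alkyne is largest. The forecaster assumed that a triple bond would resist bending, and it expected a further cost from that.

On the geometry, the forecaster judged the carbon end of the three-atom component to be its more reactive end. C6-C9 was therefore expected to be the shorter of the two forming bonds, and N4-C3 was expected to be somewhat longer. The difference between them should stay small in the forecaster's view. The forecaster reasoned that a strong release of energy should place the transition state early, with both forming bonds expected to be still long.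

Now to the optimised saddle point, beginning with the carbon-carbon contact. The structure has C6-C9 at 2.42 Å at the transition state. The forecast of 2.25 Å for C6-C9 is 0.17 Å shorter than the calculated value. The carbon-nitrogen contact comes next, with N4-C3 at 2.32 Å. For this second distance, the forecast of 2.35 Å for N4-C3 is 0.03 Å longer than the calculated value and counts as a hit. The guess that C6-C9 would be the shorter of the two forming bonds does not hold. For scale, the finished ring has C6-C9 at 1.43 Å at the product end of the path and N4-C3 at 1.36 Å.

How far have the bonds come by then? A convention is needed here: by bond order is meant the Wiberg bond order in the IAO basis, by charge the IAO charge, at B3LYP-D3(BJ)/def2-SVP. In these terms the bond order of C6-C9 at the transition state, 0.19, and that of N4-C3, 0.21, are about the same. The alkyne bond keeps a bond order of 2.62 for C9-C3 at the transition state, and the dipole shows a bond order of 2.06 for C6-N7. Measured against the whole change, on average the two forming bonds stand at 15% of their change in bond order. As to the place of the saddle point on the path, the blind forecast that the transition state would be early holds: the saddle point is early. The pacing of the two bonds is described by a synchronicity of 0.99 at the transition state, and the path runs in one stage.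

The electrons can be followed in the same way. Among the frontier orbitals, the gap from the HOMO of partner B to the LUMO of partner A at B3LYP-D3(BJ)/def2-SVP, 7.4 eV, is larger than the gap from the HOMO of partner A to the LUMO of partner B at B3LYP-D3(BJ)/def2-SVP, 6.2 eV. In the same direction of flow, partner A has given up 0.11 e of charge at the transition state. On the nitrogen end the calculation has -0.26 e on N4 at the reactant end of the path and -0.17 e on N4 at the transition state.

The energies remain, and they need their convention: energies are given in electronic energy with zero-point energy at ωB97M-V/def2-TZVP//B3LYP-D3(BJ)/def2-SVP in the gas phase, unless something else is named, and a barrier is counted from the separated molecules. The reaction itself comes with a -114.8 kcal/mol reaction energy in electronic energy with zero-point energy between the separate, relaxed molecules of the two sides at ωB97M-V/def2-TZVP//B3LYP-D3(BJ)/def2-SVP in the gas phase. What the climb is made of can be read from a decomposition at the level of the geometry: the 9.1 kcal/mol of electronic energy to distort partner A, the 6.8 kcal/mol of electronic energy to distort partner B and the electronic interaction energy of -14.8 kcal/mol between them add up to the barrier of 1.1 kcal/mol in electronic energy above the separated molecules at B3LYP-D3(BJ)/def2-SVP in the gas phase. Within that split, the electronic distortion energy of partner B at B3LYP-D3(BJ)/def2-SVP in the gas phase, 6.8 kcal/mol, is smaller than that of partner A, 9.1 kcal/mol. A surrounding medium was tested too: going from the gas phase to the SMD (solvation model based on density) continuum model of acetonitrile at B3LYP-D3(BJ)/def2-SVP, in electronic energy, raises the barrier, counted from the separated molecules, by 1.1 kcal/mol. Finally the height asked for in the question: the saddle point stands for a 6.1 kcal/mol barrier in electronic energy with zero-point energy above the separated molecules at ωB97M-V/def2-TZVP//B3LYP-D3(BJ)/def2-SVP in the gas phase. The blind forecast of 12.0 kcal/mol for the barrier in electronic energy with zero-point energy above the separated molecules at ωB97M-V/def2-TZVP//B3LYP-D3(BJ)/def2-SVP in the gas phase lies 5.9 kcal/mol over the calculated value.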